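Which bonds are made and broken in `CN(C)C(=O)[C@H:9]1[CH2:7][C:8](=O)[O:1]1>>CN(C)C(=O)[CH:9]=[CH2:7].O=[C:8]=[O:1]`, and how high is the barrier of that step?

The step drawn here, read from left to right, is a loss of carbon dioxide from a beta-lactone ([2+2] cycloreversion to an alkene).

Take the bonds by their labels. Two bonds break: C7-C8 and C9-O1. The other two join atoms that are already bonded to each other: C7-C9 rises to a double bond, and O1-C8 rises to a double bond. Each of the four labelled atoms has two of these four bonds.

Now look at the molecule that carries them. The reactant is a single molecule built on a four-membered ring, and going round that ring you meet C9, C7, C8 and O1. All four ring bonds are on our list, and the two that break stand opposite each other in the ring.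

Each ring atom has its own surroundings. C7 is a methylene carbon with two hydrogens, placed between C9 and C8. C8 is the carbonyl carbon of the lactone, and it carries a double-bonded oxygen outside the ring; that carbon-oxygen bond is drawn the same on both sides of the arrow. O1 is the ring oxygen, linked to C8 and C9. C9 is the one stereocentre drawn: it bears a hydrogen and the dimethylamide group, attached through the amide carbonyl carbon. The nitrogen of that group carries two methyl groups, and none of the group's bonds is on our list.

One molecule gives two. The alkene has its new double bond between C7, now a terminal methylene, and C9, which keeps its hydrogen and the dimethylamide group. Carbon dioxide has C8 at its centre, double-bonded to O1 and to the oxygen that C8 already carried.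

In this class one molecule passes through the saddle point; level, geometries and harmonic frequencies: B3LYP-D3(BJ)/def2-SVP; an ideal gas, 298.15 K, 1 atm; barriers count from the reactant at its lowest located minimum.

Added here are the changes in zero-point energy and thermal enthalpy and the entropy term, which is minus the temperature times the change in entropy.

38.4 kcal/mol in electronic energy, 35.3 kcal/mol in free energy: a correction of -3.1 kcal/mol.

By itself the entropy term is -0.9 kcal/mol: on one molecule's way to the saddle point, translation and nearly all rotation stay as they were.

170 reactions of the class are counted: their median correction is -2.9 kcal/mol, and four of five run from -3.4 kcal/mol to -2.3 kcal/mol; here it lies inside that range.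

What to try on a further reaction of the class: take off 2.9 kcal/mol, allow a margin of 0.6 kcal/mol; at least four cases in five stayed inside that.

Here: 35.5 kcal/mol with the median correction, 35.3 kcal/mol by the calculation: 0.2 kcal/mol apart, inside the margin.

How often such an estimate holds was counted on some computed cases of the class; for further cases it may hold less often.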